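On seeing `CCC(=O)[N-:5][N+:6](C)=[CH2:7].FC(F)(F)C[C:4]#[CH:2]>>CCC(=O)[N:5]1[N:6](C)[CH2:7][CH:2]=[C:4]1CC(F)(F)F`, the forecaster thought of a ring closure in one passage over a single transition state. The step drawn here, read from left to right, is a 1,3-dipolar cycloaddition of an azomethine imine to an alkyne. Partner A is `[CH2:7]=[N+:6](C)[N-:5]C(=O)CC`, which bears N5, N6 and C7, and partner B is `[CH:2]#[C:4]CC(F)(F)F`, which bears C2 and C4. As drawn, N5 carries the propanoyl group and a negative formal charge, and it is bonded to N6. N6 carries a positive formal charge and a methyl group, and it is doubly bonded to the methylene end C7. In partner B the terminal carbon C2 is triply bonded to C4, and C4 bears a methylene group with a trifluoromethyl group on it. Two bonds form, C7-C2 and N5-C4, while C7-N6 drops to a single bond and the triple bond C2-C4 becomes a double bond. The drawn product holds a five-membered ring.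

The forecaster reasoned that the carbonyl of the propanoyl group would spread the negative charge. N5 should then be a weak nucleophile and the reluctant end of the ring closure. The forecaster judged C7 to be the electrophilic end of partner A. That end should meet C2, which the forecaster thought the more exposed carbon of the alkyne. The trifluoromethyl group would make the alkyne a slightly better electron acceptor and should help the C7-C2 contact a little. The forecaster expected C7-C2 to be the shorter contact at the transition state and N5-C4 to be the longer one, since the acylated nitrogen should be reluctant. The forecaster reasoned that bending the linear triple bond would cost energy and that the acyl group would raise the barrier further. From these points it inferred a barrier height above the complex of the two partners. From the structures one would expect a central transition state with both bonds still long and the alkyne only partly bent.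

The path has a single stage, and its saddle point has a single imaginary frequency of 341i cm-1. The optimised structure there has C7-C2 measuring 2.17 Å at the transition state. The forecast of 2.20 Å for C7-C2 came out 0.03 Å too long, which counts as a hit. The second contact shows N5-C4 measuring 2.41 Å. The forecast of 2.40 Å for N5-C4 came out 0.01 Å too short, which counts as a hit. In the finished ring the same atoms give C7-C2 measuring 1.51 Å at the product end of the path and N5-C4 measuring 1.42 Å. The motion across the saddle point involves both contacts: of the stretching of the two forming bonds in the imaginary mode, C7-C2 makes up 82%.

Next come the energies. The setting, unless another is named: electronic energy, PBE0-D3(BJ)/def2-TZVP//B3LYP-D3(BJ)/def2-SVP, the gas phase, with a barrier measured from the complex of the two partners. The overall balance of the step is a -58.0 kcal/mol reaction energy at PBE0-D3(BJ)/def2-TZVP//B3LYP-D3(BJ)/def2-SVP in the gas phase, in electronic energy, between the minima at the two ends of the path. Reaching the saddle-point geometry costs an electronic distortion energy of partner A of 12.3 kcal/mol at B3LYP-D3(BJ)/def2-SVP in the gas phase. The same reshaping comes with an electronic distortion energy of partner B of 9.3 kcal/mol at B3LYP-D3(BJ)/def2-SVP in the gas phase. Against these stands an electronic interaction energy of -14.5 kcal/mol between the two distorted partners at the transition state at B3LYP-D3(BJ)/def2-SVP in the gas phase. On the orbital side, the gap from the HOMO of partner A to the LUMO of partner B at B3LYP-D3(BJ)/def2-SVP, 6.5 eV, is larger than the gap from the HOMO of partner B to the LUMO of partner A at B3LYP-D3(BJ)/def2-SVP, 6.2 eV. An initial figure for the climb is a barrier of 7.0 kcal/mol at B3LYP-D3(BJ)/def2-SVP in the gas phase, in electronic energy, above the separated molecules. The main figure of the step is a barrier of 11.8 kcal/mol at PBE0-D3(BJ)/def2-TZVP//B3LYP-D3(BJ)/def2-SVP in the gas phase, in electronic energy, above the complex of the two partners. The blind forecast of 18.0 kcal/mol for the barrier in electronic energy above the complex of the two partners at PBE0-D3(BJ)/def2-TZVP//B3LYP-D3(BJ)/def2-SVP in the gas phase came out 6.2 kcal/mol too high.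

How far have the bonds come at the saddle point? The bond orders are of Wiberg's kind, in the IAO basis and the charges are IAO charges, at B3LYP-D3(BJ)/def2-SVP. The two new contacts show C7-C2 with a bond order of 0.33 at the transition state and N5-C4 with a bond order of 0.21. The other pair shows C7-N6 with a bond order of 1.43 and C2-C4 with a bond order of 2.54. As for the sequence, along the path C7-C2 changes before N5-C4. C7-C2 stands at 32% of its change in bond order at the transition state, and N5-C4 stands at 20% of its change in bond order. On average the two forming bonds stand at 26% of their change in bond order, with a synchronicity of 0.77 at the transition state. The blind forecast that the transition state would be central does not hold: the transition state is early. With the geometries unchanged, a better level, ωB97M-V/def2-TZVP, gives this step a barrier of 15.2 kcal/mol above the complex of the two partners and a reaction energy of -54.6 kcal/mol.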